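Before I trust a barrier from a computational colleague, I look at what is on the reacting atoms. In `c1csc([C:1]#[N+:4][O-:2])c1`, C1 carries a thiophene ring and is triple-bonded to N4. N4 has a positive formal charge and holds O2, which has a negative formal charge. In `CO[C:9](C)=[CH2:8]`, the double bond runs from C8, a bare methylene end, to C9, which carries a methoxy group and a methyl group. The whole step is drawn as `c1csc([C:1]#[N+:4][O-:2])c1.CO[C:9](C)=[CH2:8]>>CO[C@:9]1(C)[O:2][N:4]=[C:1](c2cccs2)[CH2:8]1`.

The step drawn here, read from left to right, is a 1,3-dipolar cycloaddition of a nitrile oxide to an alkene. C1-C8 forms and O2-C9 forms, C1-N4 drops from a triple to a double bond, and C8-C9 drops to a single bond. The new ring runs through C1, N4, O2, C9 and C8, five atoms in all, with the thiophene ring on C1 and both the methoxy and methyl groups on C9.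

So much for the drawing. Now the questions I want answered before planning anything around this step. How high is the climb to the saddle point? From which starting point is that height counted? And how far does the figure move when the method changes and the structures stay put?

To keep the figures straight, unless the sentence names something else, read every energy as electronic energy at ωB97M-V/def2-TZVP on geometries from B3LYP-D3(BJ)/def2-SVP in the gas phase and every barrier as measured from the separated molecules. On that footing, the calculation finds a barrier that comes to 14.7 kcal/mol above the separated molecules, in electronic energy at ωB97M-V/def2-TZVP//B3LYP-D3(BJ)/def2-SVP in the gas phase.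

The two partners also meet in a complex at the reactant end of the path, and that complex is a second place to start the count. The same saddle point then carries a barrier that comes to 17.0 kcal/mol above the complex of the two partners, in electronic energy at ωB97M-V/def2-TZVP//B3LYP-D3(BJ)/def2-SVP in the gas phase. The gap between the two starting points can also be read on the geometry's own method: counted from the complex of the two partners the barrier in electronic energy at B3LYP-D3(BJ)/def2-SVP in the gas phase is 5.2 kcal/mol higher than counted from the separated molecules. The depth of the complex is no sharp number here: in a double-zeta basis close partners borrow each other's basis functions, and that lowers both the complex and the transition state by a few kcal/mol against the separated molecules.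

Now hold the structures still and swap the method, the way one might rerun a reaction with a second batch of the same reagents. Side by side, the barrier in electronic energy above the separated molecules in the gas phase, always with the saddle point and the minima on both sides as optimised at B3LYP-D3(BJ)/def2-SVP, comes to 9.4 kcal/mol at B3LYP-D3(BJ)/def2-SVP, 12.1 kcal/mol at B3LYP-D3(BJ)/def2-TZVP, 14.5 kcal/mol at ωB97X-D/6-311+G(d,p), 16.3 kcal/mol at ωB97X-D/def2-TZVP and 14.7 kcal/mol at ωB97M-V/def2-TZVP. Set against the geometry's own method, in electronic energy in the gas phase, the change from B3LYP-D3(BJ)/def2-SVP to B3LYP-D3(BJ)/def2-TZVP//B3LYP-D3(BJ)/def2-SVP raises the barrier, counted from the separated molecules, by 2.7 kcal/mol. The second swap reads like this: in electronic energy in the gas phase, the change from B3LYP-D3(BJ)/def2-SVP to ωB97X-D/6-311+G(d,p)//B3LYP-D3(BJ)/def2-SVP raises the barrier, counted from the separated molecules, by 5.1 kcal/mol. The third completes the set: in electronic energy in the gas phase, the change from B3LYP-D3(BJ)/def2-SVP to ωB97X-D/def2-TZVP//B3LYP-D3(BJ)/def2-SVP raises the barrier, counted from the separated molecules, by 6.9 kcal/mol.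

Where does the step lead, once the ring is closed? The path has a -40.7 kcal/mol reaction energy between the minima at the two ends of the path, in electronic energy at B3LYP-D3(BJ)/def2-SVP in the gas phase. The step shows a -51.6 kcal/mol reaction energy between the minima at the two ends of the path, in electronic energy at ωB97M-V/def2-TZVP//B3LYP-D3(BJ)/def2-SVP in the gas phase.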